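I start with the ring as drawn: `CC(=O)N(C)[C:6]1=[CH:7][C@@H:8](C)[S:2](=O)(=O)[CH2:9]1`. I count five ring atoms: S2, C8, C7, C6 and C9. S2 carries two oxygens. C8 carries a methyl group and one hydrogen. C9 is a methylene with no substituent. C7 bears one hydrogen and is joined by a double bond to C6. C6 bears the nitrogen, and that nitrogen carries a methyl group and an acetyl group.

Now the bonds. S2 has to leave with its two oxygens as sulfur dioxide. So C8-S2 breaks and C9-S2 breaks. Those are the two bonds that go. C8-C7 rises to a double bond, C6-C9 rises to a double bond, and C7-C6 drops to a single bond.

Where is the fork? Both paths share these bond changes. They part in the geometry of the new alkene at C7 and C8. I name them by that alkene. One is the E-alkene path, `CC(=O)N(C)[C:6]1=[CH:7][C@@H:8](C)[S:2](=O)(=O)[CH2:9]1>>CC(=O)N(C)[C:6](/[CH:7]=[CH:8]/C)=[CH2:9].O=[S:2]=O`. The other is the Z-alkene path, `CC(=O)N(C)[C:6]1=[CH:7][C@@H:8](C)[S:2](=O)(=O)[CH2:9]1>>CC(=O)N(C)[C:6](/[CH:7]=[CH:8]\C)=[CH2:9].O=[S:2]=O`.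

From the structures alone the forecaster reasoned that the methyl on C8 must swing outward or inward as the bonds to sulfur loosen. The forecaster pictured an outward swing into open space for the E-alkene. An inward swing for the Z-alkene would push the methyl toward the hydrogens on C9. The forecaster judged that the nitrogen group on C6 would act about equally on both paths. The forecaster expected that the E-alkene path would have the lower barrier. It guessed a size for the gap between the two barriers.

Unless something else is named, an energy here is an electronic energy at ωB97M-V/def2-TZVP on geometries from B3LYP-D3(BJ)/def2-SVP in the gas phase, and a barrier is counted from the reactant at its lowest located minimum. The blind forecast that the E-alkene path would have the lower barrier holds: the barrier in electronic energy above the reactant at its lowest located minimum at ωB97M-V/def2-TZVP//B3LYP-D3(BJ)/def2-SVP in the gas phase on the E-alkene path, 32.6 kcal/mol, is lower than that on the Z-alkene path, 38.6 kcal/mol. On the size of the gap, the blind forecast of 3.0 kcal/mol for the gap by which the E-alkene path would lie below the other, both barriers taken in electronic energy above the reactant at its lowest located minimum at ωB97M-V/def2-TZVP//B3LYP-D3(BJ)/def2-SVP in the gas phase, came out 3.0 kcal/mol too small.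

I commit to the comparison now. The E-alkene path is favoured over the Z-alkene path, of the paths computed. In numbers, the barrier in electronic energy above the reactant at its lowest located minimum at ωB97M-V/def2-TZVP//B3LYP-D3(BJ)/def2-SVP in the gas phase of the E-alkene path lies 6.0 kcal/mol below that of the Z-alkene path. I look at the other set of barriers too. The barrier in electronic energy above the reactant at its lowest located minimum at B3LYP-D3(BJ)/def2-SVP in the gas phase on the E-alkene path, 19.2 kcal/mol, is lower than that on the Z-alkene path, 23.7 kcal/mol. Where do the two sides end up? The reaction energy in electronic energy between the separate, relaxed molecules of the two sides at ωB97M-V/def2-TZVP//B3LYP-D3(BJ)/def2-SVP in the gas phase on the Z-alkene path, 20.0 kcal/mol, is higher than that on the E-alkene path, 17.0 kcal/mol.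

Now I walk each path to its saddle point. The bond orders are of Wiberg's kind, in the IAO basis, at B3LYP-D3(BJ)/def2-SVP. I take the E-alkene path. It shows C8-S2 at 2.47 Å and C9-S2 at 2.10 Å at the E-alkene transition state. C8-S2 is further along than C9-S2 at the E-alkene transition state. On average the two breaking bonds stand at 52% of their change in bond order at the E-alkene transition state.

I turn to the Z-alkene path. It shows C8-S2 at 2.49 Å and C9-S2 at 2.22 Å at the Z-alkene transition state. On average the two breaking bonds stand at 59% of their change in bond order.

Where do the saddle points sit along their paths? The transition state is central in both paths. How evenly do the two bonds break? The synchronicity at the E-alkene transition state, 0.78, is smaller than that at the Z-alkene transition state, 0.88.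

I set the bonds side by side. For the bond at C8, C8-S2 at the Z-alkene transition state, 2.49 Å, and that bond at the E-alkene transition state, 2.47 Å, are about the same. For the bond at C9, C9-S2 at the Z-alkene transition state, 2.22 Å, is longer than that bond at the E-alkene transition state, 2.10 Å.

And the C9-S2 distance at the transition state, beside the barrier?

In this pair the lower barrier in electronic energy above the reactant at its lowest located minimum at ωB97M-V/def2-TZVP//B3LYP-D3(BJ)/def2-SVP in the gas phase goes with the shorter C9-S2 distance at the transition state.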